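How high is the barrier when this ketone meets this iridium complex? We start with the drawing on the board.

`Cc1ccc(CC[C:6](CCc2ccc(C)cc2)=[O:3])cc1.[IrH+:4]<-1<-2<-3<-45(<-[cH]6[cH]1[cH]2[cH-]4[cH]63)<-[NH:5](C)CC[O:7]5>>Cc1ccc(CC[CH:6](CCc2ccc(C)cc2)[OH:3])cc1.[Ir+:4]<-1<-2<-3<-45([O:7]CC[N:5]5C)<-[cH]5[cH]4[cH]3[cH]1[cH-]52`

First we read the ketone: C6 carries O3 and a pair of ethylene arms, and each arm ends in a benzene ring bearing a methyl group. The neural network potential OrbMol v2 produced the energies and structures. Then we read the metal: Ir4 holds H4 directly, and N5 carries H5 and a methyl group. The ligands of Ir4 at the start include cyclopentadienyl and an amino alkoxide, and the charges drawn on the metal and on its ring cancel, and the complex is neutral. The step is the reduction of a carbonyl group by an iridium hydride and the amine bound beside it. By the drawing, C6-H4 and O3-H5 form, and Ir4-H4 and N5-H5 break. The two drawn molecules lie together as one complex at the start and at the end.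

The drawing leaves us with questions. How far has H4 travelled at the top of the barrier, and how far has H5 moved from N5? What shape does each hydrogen transfer take? What becomes of the carbonyl, and of the links from the metal to N5 and O7?

We follow the hydrogen on the metal first. In the starting form Ir4-H4 is 1.58 Å, at the top of the barrier 1.84 Å, and at the top of the barrier C6-H4 is 1.25 Å, in the final form 1.10 Å. Now we take the hydrogen on nitrogen. N5-H5 goes from 1.02 Å in the starting form to 1.23 Å at the top of the barrier, and O3-H5 is 0.97 Å in the final form. At the saddle point the hydride lies nearer to carbon than to the metal but still bridges both, and the proton is on the move. No length is given for O3-H5 at the saddle point, where the method is less sure. The angle Ir4-H4-C6 measures 150° at the top of the barrier, and the angle N5-H5-O3 is 168° at the top of the barrier. We turn to the carbonyl. O3-C6 passes from 1.22 Å in the starting form to 1.33 Å at the top of the barrier and to 1.42 Å in the final form. We finish the geometry with the metal and its chelate. In the starting form Ir4-N5 is 2.14 Å, at the top of the barrier 2.08 Å, in the final form 1.93 Å, and Ir4-O7 is 2.05 Å in the starting form, 2.01 Å at the top of the barrier and 1.97 Å in the final form.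

Now we come back to our opening question. OrbMol v2 approximates ωB97M-V/def2-TZVPD; a small network trained at that level on similar steps corrected its electronic energies. Zero-point energy is not part of the electronic energies, and a hydrogen moves in this step. Barriers count from the starting minimum, as gas-phase electronic energy. We write a 25.0 kcal/mol barrier on the board. Just one starting arrangement and conformer of the partners was followed. The second minimum sits 8.3 kcal/mol above the first. We also write down 16.7 kcal/mol for the reverse step. Only this step of the cycle was calculated.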